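In `F[C:13]1=[CH:8][CH2:11][CH2:6][CH:1]=[CH:9]1.[CH:5]#[CH:4]>>F[c:13]1[cH:8][cH:11][cH:6][cH:1][cH:9]1.[CH2:5]=[CH2:4]`, the fluorine sits on C13, a ring carbon that carries no reacting hydrogen, and its bond to that carbon is the same on both sides. The two hydrogens that move, H11 and H6, stand on the adjacent methylene carbons C11 and C6. C8 links C11 to C13, while C1 and C9 form the link from C6 to C13. The partner carries no substituent: C5 and C4 each bear one hydrogen and share a triple bond.

Reading across the arrow, H11-C11 and C6-H6 break, and H11-C5 and H6-C4 form. C5-C4 is a double bond on the right, and the six-membered ring of the left side has become the ring of fluorobenzene. The step drawn here, read from left to right, is a transfer of two hydrogens from a cyclohexadiene to an alkyne, drawn as one step.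

How high does the saddle point of this step lie, and how much does that number differ from one level to another? Does the reaction energy differ as well? The saddle point and the minima on both sides were optimised at B3LYP-D3(BJ)/def2-SVP, and each further level is a single point on those geometries. Unless something else is named, barriers are counted from the separated molecules and given in electronic energy, in the gas phase, at B3LYP-D3(BJ)/def2-SVP.

The geometry's own level comes first. The calculation gives a barrier of 22.7 kcal/mol in electronic energy above the separated molecules at B3LYP-D3(BJ)/def2-SVP in the gas phase. For the two ends of the step, it gives a reaction energy that comes to -55.9 kcal/mol in electronic energy between the separate, relaxed molecules of the two sides at B3LYP-D3(BJ)/def2-SVP in the gas phase.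

The next level keeps the same basis set and leaves out the dispersion term. Its single points yield a barrier of 27.0 kcal/mol in electronic energy above the separated molecules at B3LYP/def2-SVP//B3LYP-D3(BJ)/def2-SVP in the gas phase. At B3LYP-D3(BJ)/def2-SVP, in electronic energy, the D3(BJ) dispersion term lowers the barrier, counted from the separated molecules, by 4.3 kcal/mol. The two ends of the step now stand apart by a reaction energy that comes to -56.2 kcal/mol in electronic energy between the separate, relaxed molecules of the two sides at B3LYP/def2-SVP//B3LYP-D3(BJ)/def2-SVP in the gas phase.

The remaining level replaces both the functional and the basis set. On the same optimised structures, the saddle point comes out with a barrier of 31.2 kcal/mol in electronic energy above the separated molecules at ωB97X-D/6-311+G(d,p)//B3LYP-D3(BJ)/def2-SVP in the gas phase. With B3LYP-D3(BJ)/def2-SVP as the reference, ωB97X-D/6-311+G(d,p)//B3LYP-D3(BJ)/def2-SVP gives a barrier, counted from the separated molecules, that is 8.5 kcal/mol higher, in electronic energy in the gas phase. The two ends of the step are separated here by a reaction energy that comes to -51.3 kcal/mol in electronic energy between the separate, relaxed molecules of the two sides at ωB97X-D/6-311+G(d,p)//B3LYP-D3(BJ)/def2-SVP in the gas phase.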